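Let us look at what stands on the board before anything else. We have the trifluoromethyl member as drawn, `C[C:8]1=[CH:7][C@@:10]2(C(F)(F)F)[CH:5]=[CH:2][C@@H:3]1[C:4](=O)[O:9]2>>O=[C:4]=[O:9].C[c:8]1[cH:3][cH:2][cH:5][c:10](C(F)(F)F)[cH:7]1`, and the methoxy member, `CO[C@@:10]12[CH:5]=[CH:2][C@@H:3]([C:4](=O)[O:9]1)[C:8](C)=[CH:7]2>>CO[c:10]1[cH:5][cH:2][cH:3][c:8](C)[cH:7]1.O=[C:4]=[O:9]`. Both are bridged lactones: C4 and O9 make up the bridge between C3 and C10, and a methyl group sits on C8. The drawings tell us that two bonds break, C3-C4 and C10-O9, and that C4 and O9 leave as carbon dioxide. What stays behind is a benzene ring with its two groups on C8 and C10. The one change sits on C10, which bears the trifluoromethyl group in one member and the methoxy group in the other. C10 is itself an atom that loses a bond. C3, the other ring atom that loses a bond, carries a hydrogen in both members.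

What does a group on C10 do to this step? The forecaster reasoned that C10-O9 would be the weaker and more polar of the two bonds. It pictured partial positive charge building on C10 as O9 pulled away. A methoxy oxygen should be able to share a lone pair with that centre. A trifluoromethyl group should do the opposite and make the ring oxygen harder to release. The forecaster argued that both members would gain the same driving force from the new ring. The forecaster expected the methoxy member to have the lower barrier and put a figure on the gap.

Unless something else is named, barriers are counted from the minimum at the reactant end of the path and given in electronic energy, in the gas phase, at ωB97M-V/def2-TZVP//B3LYP-D3(BJ)/def2-SVP. The blind forecast that the methoxy member would have the lower barrier holds: the barrier in electronic energy above the minimum at the reactant end of the path at ωB97M-V/def2-TZVP//B3LYP-D3(BJ)/def2-SVP in the gas phase for the methoxy member, 10.1 kcal/mol, is lower than that for the trifluoromethyl member, 20.3 kcal/mol. On the size of the gap, the blind forecast of 4.0 kcal/mol for the gap by which the methoxy member would lie below the other, both barriers taken in electronic energy above the minimum at the reactant end of the path at ωB97M-V/def2-TZVP//B3LYP-D3(BJ)/def2-SVP in the gas phase, came out 6.2 kcal/mol too small. In the calculation, the barrier in electronic energy above the minimum at the reactant end of the path at ωB97M-V/def2-TZVP//B3LYP-D3(BJ)/def2-SVP in the gas phase of the methoxy member lies 10.2 kcal/mol below that of the trifluoromethyl member. Two numbers remain for the board. The trifluoromethyl member has a 14.9 kcal/mol barrier in electronic energy above the minimum at the reactant end of the path at B3LYP-D3(BJ)/def2-SVP in the gas phase for the trifluoromethyl member. The methoxy member has a 6.3 kcal/mol barrier in electronic energy above the minimum at the reactant end of the path at B3LYP-D3(BJ)/def2-SVP in the gas phase for the methoxy member.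

Now we go to the two transition states and take the breaking bonds one at a time. Bond orders are Wiberg bond orders in the IAO basis, at B3LYP-D3(BJ)/def2-SVP. We begin with C10-O9, the bond at the atom that carries the change. The share of its change in bond order that C10-O9 has made at the transition state of the trifluoromethyl member, 51%, and that at the transition state of the methoxy member, 48%, are about the same. Then we walk across the lactone bridge to C3-C4. The share of its change in bond order that C3-C4 has made at the transition state of the trifluoromethyl member, 27%, is larger than that at the transition state of the methoxy member, 16%. Inside each member we hold the two bonds against each other: at the transition state of the trifluoromethyl member, C3-C4 is less advanced than C10-O9, and at the transition state of the methoxy member, C3-C4 is less advanced than C10-O9. Over the pair of breaking bonds, the mean share of their change in bond order that the two breaking bonds have made at the transition state of the trifluoromethyl member, 39%, is larger than that at the transition state of the methoxy member, 32%. How evenly do the two bonds change? The synchronicity at the transition state of the methoxy member, 0.50, is smaller than that at the transition state of the trifluoromethyl member, 0.70. For the position along the path, the transition state is early in both members.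

Where does the step end? With carbon dioxide released and the benzene ring in place, the reaction energy in electronic energy between the minima at the two ends of the path at ωB97M-V/def2-TZVP//B3LYP-D3(BJ)/def2-SVP in the gas phase for the trifluoromethyl member, -47.3 kcal/mol, is lower than that for the methoxy member, -43.8 kcal/mol. At this level, the two members lie further apart in driving force than the forecaster expected.

And the share of its change that C3-C4 has made at the transition state, does it go along with the barrier?

In this pair the lower barrier in electronic energy above the minimum at the reactant end of the path at ωB97M-V/def2-TZVP//B3LYP-D3(BJ)/def2-SVP in the gas phase goes with the smaller share of its change in bond order that C3-C4 has made at the transition state.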